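`C[CH:2](C)/[C:7]([C-:5]=[NH2+:1])=[N:6]/N`

An isopropyl group, joined through its methine carbon C2, sits on C7 in the reaction under discussion, `C[CH:2](C)/[C:7]([C-:5]=[NH2+:1])=[N:6]/N>>C[CH:2](C)[C:5](=[C:7]=[N:6]N)[NH2:1]`, and the neighbouring atom C5 carries the nitrogen N1. A class here gathers steps in which the same bonds change; in this step a carbon-carbon bond forms, a carbon-carbon bond breaks, a carbon-carbon single bond becomes a double bond and a carbon-nitrogen double bond becomes a single bond; its fellow members are steps that start from one molecule, from a public data set, recomputed here. Of a structure only the changing bonds, and which of them have an atom in common, decide on membership; 9 non-hydrogen atoms is the largest member's size. The reactant, `C[CH:2](C)/[C:7]([C-:5]=[NH2+:1])=[N:6]/N`, is one open-chain molecule. Its C7 bears C2 and C5 and has a double bond to N6, and N6 bears an amino group. C5 has a formal negative charge and a double bond to N1, and N1 bears two hydrogens and a formal positive charge. In the same step, C2-C7 breaks and C2-C5 forms. C5-N1 drops to a single bond, and C5-C7 rises to a double bond. At the saddle point C2, C5 and C7 form a ring, and N1 and N6 lie outside it. The product, `C[CH:2](C)[C:5]([NH2:1])=[C:7]=[N:6]N`, has no formal charges. Its C5 now bears the isopropyl group, an amino group with N1 as its nitrogen, and a double bond to C7, and C7 stands between two double bonds, one to C5 and one to N6. The two barriers are taken from the minimum at the reactant end of the path; one level serves throughout, B3LYP-D3(BJ)/def2-SVP in the gas phase, for geometries and harmonic frequencies too; in this class one molecule passes through the saddle point. At absolute zero the vibrations still hold energy, the zero-point energy; its change up to the saddle point corrects the electronic barrier. This step's barrier is 46.0 kcal/mol in electronic energy and 44.1 kcal/mol with zero-point energy: a correction of -1.9 kcal/mol. 114 steps counted for the class: a median correction of -1.7 kcal/mol, four in five between -2.2 kcal/mol and -1.3 kcal/mol; this step's correction lies inside that range. For a further step of the class: its electronic barrier less 1.7 kcal/mol, margin 0.5 kcal/mol: enough in at least four of five counted steps. The rule's answer for this step is 44.3 kcal/mol, the calculated barrier 44.1 kcal/mol; they part by 0.2 kcal/mol: inside the margin.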